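Six atoms carry all the change in `C[C:2](=[CH2:3])[O:8][CH2:4]/[CH:7]=[CH:5]/C(N)=O`: C3, C2, O8, C4, C7 and C5, and at the transition state they close into a six-membered ring with a chair shape. Read around that ring. C3 is the methylene end of the vinyl ether, C2 bears the methyl group and the oxygen, O8 links to the methylene C4, and C7 and C5 make up the alkene whose end C5 carries the amide group. C3-C5 forms as the new carbon-carbon bond. O8-C4 breaks. C2-O8 rises to a double bond and becomes the ketone carbonyl, and C4-C7 rises to a double bond and becomes the terminal vinyl group. C3-C2 drops to a single bond, and C7-C5 drops to a single bond. The product is `[CH2:4]=[CH:7][C@H:5]([CH2:3][C:2](C)=[O:8])C(N)=O`, with a new stereocentre at C5.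

How high is the pass between the two? And how does the answer depend on which kind of energy is quoted for this one saddle point?

A convention is needed at this point: what follows is electronic energy at ωB97M-V/def2-TZVP on geometries from B3LYP-D3(BJ)/def2-SVP in the gas phase wherever nothing else is named, with each barrier counted from the reactant at its lowest located minimum. With that settled, the chair saddle point has a barrier in electronic energy above the reactant at its lowest located minimum at ωB97M-V/def2-TZVP//B3LYP-D3(BJ)/def2-SVP in the gas phase that comes to 33.4 kcal/mol.

That is the bare figure, with the nuclei treated as if they stood still. Zero-point energy is the vibrational energy that a molecule keeps even at absolute zero, and reactant and saddle point each hold their own amount of it. For the correction itself, going from electronic energy to electronic energy with zero-point energy at B3LYP-D3(BJ)/def2-SVP in the gas phase lowers the barrier, counted from the reactant at its lowest located minimum, by 1.2 kcal/mol. The corrected value is a barrier in electronic energy with zero-point energy above the reactant at its lowest located minimum at ωB97M-V/def2-TZVP//B3LYP-D3(BJ)/def2-SVP in the gas phase that comes to 32.1 kcal/mol.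

Next comes the thermal part. Here going from electronic energy to enthalpy at B3LYP-D3(BJ)/def2-SVP in the gas phase lowers the barrier, counted from the reactant at its lowest located minimum, by 1.7 kcal/mol, and the computed result is a barrier in enthalpy above the reactant at its lowest located minimum at ωB97M-V/def2-TZVP//B3LYP-D3(BJ)/def2-SVP in the gas phase that comes to 31.7 kcal/mol.

What does the step on to free energy do? In this molecule going from electronic energy to free energy (harmonic, 1 atm) at B3LYP-D3(BJ)/def2-SVP in the gas phase moves the barrier, counted from the reactant at its lowest located minimum, by 0.1 kcal/mol, which counts as about the same. The saddle point then stands at a barrier in free energy (harmonic, 1 atm) above the reactant at its lowest located minimum at ωB97M-V/def2-TZVP//B3LYP-D3(BJ)/def2-SVP in the gas phase that comes to 33.5 kcal/mol.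

The chain has soft vibrations, and they can be handled in another way. With that treatment, going from electronic energy to free energy (low modes after Grimme, 1 atm) at B3LYP-D3(BJ)/def2-SVP in the gas phase moves the barrier, counted from the reactant at its lowest located minimum, by 0.4 kcal/mol, which counts as about the same, and what comes out is a barrier in free energy (low modes after Grimme, 1 atm) above the reactant at its lowest located minimum at ωB97M-V/def2-TZVP//B3LYP-D3(BJ)/def2-SVP in the gas phase that comes to 32.9 kcal/mol.

What remains is the standard state, for a step in which one molecule turns into one molecule. With the low modes handled in that same other way, the calculation finds a barrier in free energy (low modes after Grimme, 1 M) above the reactant at its lowest located minimum at ωB97M-V/def2-TZVP//B3LYP-D3(BJ)/def2-SVP in the gas phase that comes to 32.9 kcal/mol. In the harmonic treatment the rearrangement shows a barrier in free energy (harmonic, 1 M) above the reactant at its lowest located minimum at ωB97M-V/def2-TZVP//B3LYP-D3(BJ)/def2-SVP in the gas phase that comes to 33.5 kcal/mol.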